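Question: which bonds change in the step `CC[C:7]1=[C:2](OC)[CH2:1][C:8](=O)[O:3][CH2:4]1>>CC[C:7]([C:2](OC)=[CH2:1])=[CH2:4].O=[C:8]=[O:3]`, and what stands at its reacting atoms?

As drawn, from left to right, this step is a retro-hetero-Diels-Alder loss of carbon dioxide from a 3,6-dihydro-2-pyranone to a diene.

C1-C8 and C4-O3 are the two bonds that break, and no bond forms between atoms that are apart in the reactant. The reactant `CC[C:7]1=[C:2](OC)[CH2:1][C:8](=O)[O:3][CH2:4]1` is a ring of six atoms, read round as C7, C2, C1, C8, O3 and C4. A double bond joins C2 and C7; C7 carries an ethyl group and C2 a methoxy group. C1 is a methylene carbon between C2 and the carbonyl carbon C8, and C4 is a methylene carbon between C7 and the ring oxygen O3. The two breaking bonds split the ring into two molecules. One is carbon dioxide, `O=[C:8]=[O:3]`, in which C8 holds O3 and its carbonyl oxygen, and O3-C8 rises to a double bond. The other is the diene `[CH2:4]=[C:7](CC)[C:2](=[CH2:1])OC`, a chain of four carbons with C1 and C4 as its methylene ends. In it, C1-C2 rises to a double bond, C7-C4 rises to a double bond, and C2-C7 drops to a single bond.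

Every barrier here is an electronic energy at B3LYP-D3(BJ)/def2-SVP; the geometries are those optimised in the gas phase, and a solvent model enters by single-point energies on them; a barrier is counted from the reactant at its lowest located minimum. For this step a barrier of 28.7 kcal/mol in the gas phase stands beside one of 26.3 kcal/mol in a conductor-like polarizable continuum model of toluene, and the shift is -2.4 kcal/mol. Across the 493 steps counted in this class, this change of medium moves the barrier by -1.2 kcal/mol in the median; -2.2 kcal/mol to -0.4 kcal/mol covers eight of ten steps; this step is one of the counted; it lies below that span. Turning to a further step of this class, take 1.2 kcal/mol off its barrier in the gas phase to estimate the one in the conductor-like model of toluene, plus or minus 1.0 kcal/mol (so far does the span reach from its median); the margin is on the shift alone, not on how true the continuum model is; at 1.0 kcal/mol the margin is over half of the median's 1.2 kcal/mol: the rule says which way the barrier shifts rather than how far. Worked through for this step, 28.7 kcal/mol less 1.2 kcal/mol equals 27.5 kcal/mol, while the conductor-like model of toluene gives 26.3 kcal/mol, and that leaves 1.2 kcal/mol, outside the margin; with nothing taken off the gap would be 2.4 kcal/mol.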